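`C[C:9]#[N+:6][CH-:2][C:8](Oc1ccccc1)=[CH2:4]>>C[C:9]1=[N:6][CH:2]=[C:8](Oc2ccccc2)[CH2:4]1`

`C[C:9]#[N+:6][CH-:2][C:8](F)=[CH2:4]>>C[C:9]1=[N:6][CH:2]=[C:8](F)[CH2:4]1`

Read from left to right, both reactions drawn here are of one class: each is a 1,5-electrocyclisation of a C-vinyl nitrile ylide.

The phenoxy member and the fluoro member share the same reacting chain of five atoms: C9, N6, C2, C8 and C4. Each starts as an open-chain molecule. C9 carries a methyl group and is triple-bonded to N6, which bears the positive charge. N6 is joined to C2, a carbon with one hydrogen and the negative charge. C2 is joined to C8, and C8 is double-bonded to C4, the methylene end. The two ends of the chain meet: C9-C4 is the new bond, and it closes the ring. No connection between atoms is broken. C9-N6 drops from a triple to a double bond, C8-C4 drops to a single bond, and C2-C8 rises to a double bond. The one group that is changed sits on C8: in the phenoxy member an oxygen links C8 to a phenyl ring, and in the fluoro member a fluorine atom stands on C8. C8 is no end of the new bond; it is directly next to C4, which is. Each product is a neutral five-membered ring of four carbons and one nitrogen, with the methyl group still on C9 and C4 now a ring methylene. The group on C8 is carried through intact.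

Electronic energy and the level B3LYP-D3(BJ)/def2-SVP hold for every barrier here; the geometries come from the gas phase for both media; no lower barrier is named where the two lie within 1.0 kcal/mol; the zero of both barriers is the reactant at its lowest located minimum. The phenoxy member comes to a barrier of 13.6 kcal/mol in the gas phase, the fluoro member to one of 15.2 kcal/mol; the phenoxy member's is the lower by 1.6 kcal/mol. The barriers in a conductor-like polarizable continuum model of acetonitrile are 13.3 kcal/mol for the phenoxy member and 14.9 kcal/mol for the fluoro member; the gap is 1.6 kcal/mol, and the lower barrier is the phenoxy member's. Going from the gas phase to the conductor-like model of acetonitrile, the barrier of the phenoxy member moves by -0.3 kcal/mol, that of the fluoro member by -0.3 kcal/mol; the gap, the fluoro member's barrier less the phenoxy member's, stays at +1.6 kcal/mol: no move, to the tenth. Over 112 counted pairs, made of 98 reactions of this class, 0.3 kcal/mol is the median size of a barrier's move and 0.3 kcal/mol that of a gap's; eight of ten gaps move by 0.5 kcal/mol or less; counted over the 57 pairs whose gap is called in the gas phase: the same order in the conductor-like model of acetonitrile in 48, the other order in none, too close to call in 9; this pair is one of those counted. As for a further pair of this class, take the gap in the gas phase as the estimate of the gap in the conductor-like model of acetonitrile, usually to within 0.5 kcal/mol; the barriers themselves move no further in this class: 0.3 kcal/mol in the median against 0.3 kcal/mol; what is counted is how the change of medium carries through a pair, not the error of the continuum model. This pair's own move of the gap, 0.0 kcal/mol, lies within the 0.5 kcal/mol of eight in ten; the pair's order holds: the phenoxy member has the lower barrier in the gas phase and in the conductor-like model of acetonitrile.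

How often such an estimate holds was counted on some computed cases of the class; for further cases it may hold less often.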